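`C/[N+:6]([CH2-:8])=[CH:4]\C#N.O=[N+]([O-])[CH:9]=[CH2:2]`

In the reaction below, a cyano group sits on C4 and a nitro group on C9, each directly on a reacting carbon: `C/[N+:6]([CH2-:8])=[CH:4]\C#N.O=[N+]([O-])[CH:9]=[CH2:2]>>C[N:6]1[CH2:8][CH2:2][C@@H:9]([N+](=O)[O-])[C@H:4]1C#N`. As drawn, from left to right, this step is a 1,3-dipolar cycloaddition of an azomethine ylide to an alkene.

The reacting part of the ylide is a chain of three atoms, C4, N6 and C8. N6 stands in the middle: it bears a methyl group and the formal positive charge, and it is joined to C4 by the drawn double bond and to C8 by the drawn single bond. C8 is a methylene end with two hydrogens and the formal negative charge. C4 carries one hydrogen besides the cyano group, whose carbon is bonded directly to C4. The alkene is nitroethene. Its double bond joins C9, which holds one hydrogen and the nitro group, to C2, an unsubstituted methylene end. The nitro group has its own formal charges, a positive nitrogen and a negative oxygen, and they stay in place across the step. The methyl, cyano and nitro groups take no part in the bond changes, and each stays on the atom that bears it as drawn. Two bonds form. C4-C9 joins the cyano-bearing carbon of the ylide to the nitro-bearing carbon of the alkene, and C8-C2 joins the two methylene ends. C9-C2 and C4-N6 each drop to a single bond. The product is a five-membered ring of N6, C8, C2, C9 and C4, with a neutral tertiary amine at N6 that keeps its methyl group; C4 and C9 are now stereocentres, each bearing one hydrogen and its original group, and the formal charges of the ylide are gone.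

The geometries come from B3LYP-D3(BJ)/def2-SVP; the barriers, electronic energies in the gas phase, count from the complex of the two partners. A complex of the two molecules lies 6.1 kcal/mol below them at M06-2X/def2-TZVP, and the saddle point 4.6 kcal/mol below them: counted from the separated molecules the barrier would be negative, so the barriers here count from the complex. The barrier of this step: 1.5 kcal/mol at M06-2X/def2-TZVP; 1.7 kcal/mol at ωB97M-V/def2-TZVP; the move, +0.2 kcal/mol. In its class, 308 steps computed alike, the same change comes to -0.3 kcal/mol in the median and to between -0.6 kcal/mol and +0.2 kcal/mol in eight of ten: this step lies at the upper edge of that span. Between M06-2X/def2-TZVP and ωB97M-V/def2-TZVP the class's median move is small, -0.3 kcal/mol: on a next step of this class computed alike it is the allowance that counts: 0.5 kcal/mol around the barrier at M06-2X/def2-TZVP with the median added, as in eight of ten or more of these steps. For this step too the sum came within the allowance: 1.2 kcal/mol, 0.5 kcal/mol from its barrier at ωB97M-V/def2-TZVP; without the median added the miss is 0.2 kcal/mol; this step is itself among the 308 steps counted.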